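`CC(C)(F)[C:7]#[CH:4].C[BH:8]C>>CC(C)(F)/[CH:7]=[CH:4]/[B:8](C)C`

`CC(C)(C(F)(F)F)[C:7]#[CH:4].C[BH:8]C>>CC(C)(C(F)(F)F)/[CH:7]=[CH:4]/[B:8](C)C`

One class holds both reactions shown: taken from left to right as drawn, either one is a hydroboration of an alkyne by a free monomeric borane, boron and hydrogen adding to one side over four centres.

Swap one group and you pass from one reaction to the other: the fluorine of the fluoro member is a trifluoromethyl group in the trifluoromethyl member. That is the single change between them. On the left-hand side of each reaction stand two molecules. One is a terminal alkyne with its triple bond between C4 and C7; C4 carries a hydrogen, and C7 carries a carbon bearing two methyl groups and the changed group. The other is the borane, where B8 holds two methyl groups and the hydrogen H8. On the right-hand side of each reaction stands one molecule, an alkene with boron on one end. In both reactions the right-hand side has two bonds that the left-hand side lacks, C4-B8 and C7-H8. The bond B8-H8 is gone, and C4-C7, triple on the left-hand side, is double on the right-hand side. The changed group stands on neither C4 nor C7. On both sides of each reaction it is attached to the carbon next to C7, so it is one atom removed from C7 and two atoms removed from C4.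

The structures of reactants and products were optimised once, at B3LYP-D3(BJ)/def2-SVP, and both levels use them; gas phase and electronic energy are common to the four reaction energies; right-hand side less left-hand side, taken between the separate, relaxed molecules of the two sides: that is either member's reaction energy; two reaction energies within 1.0 kcal/mol of each other are too close to call; otherwise the more negative one is named as the lower.

The fluoro member has a reaction energy of -57.5 kcal/mol at B3LYP-D3(BJ)/def2-SVP, the trifluoromethyl member one of -55.7 kcal/mol: the fluoro member is lower in reaction energy by 1.8 kcal/mol.

For the reaction energy at ωB97M-V/def2-TZVP the calculation returns -53.5 kcal/mol for the fluoro member and -52.0 kcal/mol for the trifluoromethyl member; the difference comes to 1.5 kcal/mol, and the lower value belongs to the fluoro member.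

Run the trifluoromethyl member's reaction forwards and the fluoro member's backwards, on paper: the energy of that exchange is the trifluoromethyl member's reaction energy less the fluoro member's.

The fluoro member's reaction energy shifts by +4.0 kcal/mol between B3LYP-D3(BJ)/def2-SVP and ωB97M-V/def2-TZVP; the trifluoromethyl member's shifts by +3.7 kcal/mol; the difference between the two changes by 0.3 kcal/mol, from +1.8 kcal/mol to +1.5 kcal/mol.

In this class, where 90 pairs of 68 reactions are counted, this change of level shifts a reaction energy by 3.6 kcal/mol and the difference within a pair by 0.3 kcal/mol, median sizes; in eight pairs out of ten the difference changes by at most 0.6 kcal/mol; ranking is possible at B3LYP-D3(BJ)/def2-SVP for 57 pairs: at ωB97M-V/def2-TZVP the ranking comes out the same in 54, opposite in none, too close to call in 3; the pairs counted for the class include this pair.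

Given a further pair from this class, the difference at B3LYP-D3(BJ)/def2-SVP serves as the estimate at ωB97M-V/def2-TZVP, to within 0.6 kcal/mol eight times out of ten; the lower member stays the lower in 54 of 57 pairs that can be ranked; one reaction energy alone shifts by 3.6 kcal/mol in the median, at least double the 0.3 kcal/mol of a difference; the accuracy of either level is not what these counts test.

In this pair the difference changes by 0.3 kcal/mol, within the rule's 0.6 kcal/mol; the ranking is the same both times: the fluoro member lies lower at B3LYP-D3(BJ)/def2-SVP and at ωB97M-V/def2-TZVP.

How often such an estimate holds was counted on some computed cases of the class; for further cases it may hold less often.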